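The drawing comes first: `Fc1ccc(/[N:5]=[CH:8]/[C:2]2=[C:1]([CH3:4])CCC2)cc1>>Fc1ccc([NH:5]/[CH:8]=[C:2]2/CCC[C:1]2=[CH2:4])cc1`. What sits on the reacting atoms? C4 is a methyl group on C1, and H4 is one of its three hydrogens. C1 is joined to C2 by a double bond. C2 carries C8, the imine carbon, and C8 is double-bonded to N5. N5 bears a fluorophenyl ring. The other all-carbon ring of the reactant has five members.

As drawn, from left to right, this step is a [1,5] sigmatropic shift of hydrogen from a methyl group, cis to the imine carbon and facing the lone pair of nitrogen, to the nitrogen of a 1-azadiene, giving a dienamine.

Which bonds must change? H4-N5 forms and H4-C4 breaks. As drawn, C4-C1 and C2-C8 rise to double bonds, while C1-C2 and C8-N5 drop to single bonds.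

What would one make of this from the structures alone? The forecaster reasoned that the carbon-hydrogen bond of the methyl group was strong and that the imine nitrogen was too weak a base to help, so it expected a high barrier. The forecaster reasoned that the breaking at C4 and the making at N5 would run in concert. It reasoned that moving a hydrogen from carbon to nitrogen in an imine would be uphill, so it expected a late transition state. It expected one saddle, no intermediate and a path in one stage.

Before any number is trusted, its terms need fixing. The level is B3LYP-D3(BJ)/def2-SVP in the gas phase, the energies are given in electronic energy and a barrier is counted from the minimum at the reactant end of the path, unless something else is named. By bond order is meant the Wiberg bond order in the IAO basis, by charge the IAO charge.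

At the first point to check, how firmly does C4 hold H4, and how close stands N5? The point at 24% of the stretch of the path in which the bonds change has an electronic energy at B3LYP-D3(BJ)/def2-SVP in the gas phase of 18.6 kcal/mol above the minimum at the reactant end of the path, with 1.62 Å for H4-N5 (bond order 0.16), 1.16 Å for H4-C4 (0.75).

Where does the transition state lie? The transition state is reached at 41% of the stretch of the path in which the bonds change. On its character, the blind forecast that the transition state would be late does not hold: judged by how far the bond changes have come at the transition state, 51% on average (under 40% early, over 60% late), the transition state is central; the per cent of the stretch says where it lies on the way, which is another measure.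

How high is that saddle? For the climb, the calculation gives a barrier of 30.4 kcal/mol at ωB97M-V/def2-TZVP//B3LYP-D3(BJ)/def2-SVP in the gas phase, in electronic energy, above the minimum at the reactant end of the path. Beside it stands a barrier of 26.6 kcal/mol at B3LYP-D3(BJ)/def2-SVP in the gas phase, in electronic energy, above the minimum at the reactant end of the path. The blind forecast of 33.0 kcal/mol for the barrier in electronic energy above the minimum at the reactant end of the path at B3LYP-D3(BJ)/def2-SVP in the gas phase came out 6.4 kcal/mol too high.

And the two bonds to H4: how do they stand against each other at that point? H4-C4 and H4-N5 are about equally far along at the transition state. Where along the stretch does each reach its midpoint? H4-N5 is half changed at 42% of the stretch of the path in which the bonds change, and H4-C4 is half changed at 40% of that stretch. On their sequence, the blind forecast that the two bonds would change together along the path is left without a verdict here. The forecast that the path would run in one stage holds: the path has a single stage.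

Further along, how much of H4-C4 remains, and how short is H4-N5? The point at 76% of the stretch of the path in which the bonds change has an electronic energy at B3LYP-D3(BJ)/def2-SVP in the gas phase of 13.3 kcal/mol above the minimum at the reactant end of the path, with 1.03 Å for H4-N5 (bond order 0.79), 1.82 Å for H4-C4 (0.08).

The point at 76% of that stretch is not the path's end: its energy stands 9.8 kcal/mol above the minimum at the product end of the path. The step carries a 3.5 kcal/mol reaction energy at B3LYP-D3(BJ)/def2-SVP in the gas phase, in electronic energy, between the minima at the two ends of the path.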